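`CC(=O)[N-:2]/[N+:6](C)=[N:4]/C.COC[CH:8]=[CH2:1]`

What must happen to N4-C1, N2-C8, N4-N6 and C1-C8 in `CC(=O)[N-:2]/[N+:6](C)=[N:4]/C.COC[CH:8]=[CH2:1]>>COC[C@H:8]1[N:2](C(C)=O)[N:6](C)[N:4](C)[CH2:1]1`?

As drawn, from left to right, this step is a 1,3-dipolar cycloaddition of an azimine to an alkene.

N4-C1 forms and N2-C8 forms, and each of these two new bonds joins one reactant to the other. N4-N6 drops to a single bond, and C1-C8 drops to a single bond. No pair of atoms bonded on the left comes apart on the right.

What are the two molecules on the left? The azimine is an open chain of three nitrogen atoms. N2 carries the acetyl group and the formal negative charge. N6, the middle atom, carries a methyl group and the formal positive charge. N4 carries the other methyl group. The alkene is allyl methyl ether: C8 carries one hydrogen and the methoxymethyl group, and C1 carries two hydrogens.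

What stands on the right? There is one molecule, `COC[C@@H]1CN(C)N(C)N1C(C)=O`, a saturated five-membered ring of three nitrogen atoms and two carbon atoms, with no formal charge on any atom.

How is that ring joined? It runs from C8 through N2, N6, N4 and C1 back to C8. C8 is drawn as a stereocentre with one configuration.

One set of geometries, optimised at B3LYP-D3(BJ)/def2-SVP, serves both levels; the energies are electronic, in the gas phase; reaction energies are differences between the separate, relaxed molecules of the two sides.

From B3LYP/def2-SVP to B3LYP-D3(BJ)/def2-SVP this step's reaction energy goes from -43.1 kcal/mol to -52.1 kcal/mol; the shift is -9.0 kcal/mol.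

In this class, with 232 steps counted, shifts run from -10.9 kcal/mol to -7.8 kcal/mol in eight cases of ten, with a median of -9.4 kcal/mol; this step, one of those counted, lies inside that span.

With a further step of this class in hand, its reaction energy at B3LYP/def2-SVP less 9.4 kcal/mol stands for the one at B3LYP-D3(BJ)/def2-SVP, usually to within 1.6 kcal/mol, as far as that span reaches from the median; that margin is on the change of level alone.

Applied to this step, the rule turns -43.1 kcal/mol into -52.5 kcal/mol (less 9.4 kcal/mol); at B3LYP-D3(BJ)/def2-SVP the calculation gives -52.1 kcal/mol; the difference, 0.4 kcal/mol, is inside the margin.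

How often such an estimate holds was counted on some computed cases of the class; for further cases it may hold less often.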